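`C[c:11]1[n:6][n:5][cH:9][n:1][n:8]1.C[C:7](C)=[CH2:2]>>C[C@:11]12[N:6]=[N:5][C@H:9]([N:1]=[N:8]1)[C:7](C)(C)[CH2:2]2`

`C[c:11]1[n:6][n:5][cH:9][n:1][n:8]1.CC(C)[C:7](C)=[CH2:2]>>CC(C)[C@@:7]1(C)[C@H:9]2[N:5]=[N:6][C@:11](C)([N:8]=[N:1]2)[CH2:2]1`

Each of the two reactions drawn here, read from left to right, is a Diels-Alder reaction of an azine with an alkene or allene.

The single change between the two structures sits on C7 of the alkene: the methyl member has two methyl groups there, and the isopropyl member has one methyl group and one isopropyl group. The group that varies therefore stands directly on an atom of a new bond. The other partner is the same in both members: a tetrazine, a six-membered ring of four nitrogen atoms and two carbon atoms. Its C11 carries a methyl group, which plays no part in the change, and its C9 carries a hydrogen. The alkene has a methylene end, C2, with C7 at the other end of the double bond. In both members two bonds form, C11-C2 and C9-C7, and the alkene bridges the two ring carbons of the tetrazine. No bond breaks as drawn. C2-C7 drops to a single bond. In the ring, C11-N6, C11-N8, N1-C9 and N5-C9 each drop to a single bond, and N6-N5 and N8-N1 each rise to a double bond. Each product is a bridged bicycle with C11 and C9 as bridgeheads, joined by three bridges: N6-N5, N8-N1 and C2-C7. All four nitrogen atoms stay in the product as drawn.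

The zero of both barriers is the separated molecules; two barriers that lie 1.0 kcal/mol or less apart count as too close to call; the energies at both levels rest on the geometries optimised at B3LYP-D3(BJ)/def2-SVP; the kind of energy and the medium stay the same throughout: electronic energy, in the gas phase.

At B3LYP/def2-SVP the barrier is 20.4 kcal/mol for the methyl member and 22.6 kcal/mol for the isopropyl member; the methyl member's is the lower by 2.2 kcal/mol.

For the methyl member the barrier at B3LYP-D3(BJ)/def2-SVP is 9.8 kcal/mol, for the isopropyl member it is 10.5 kcal/mol, a gap of 0.7 kcal/mol: too close to call.

The change from B3LYP/def2-SVP to B3LYP-D3(BJ)/def2-SVP moves the methyl member's barrier by -10.6 kcal/mol and the isopropyl member's by -12.1 kcal/mol; the gap between the two, counted as the isopropyl member's barrier less the methyl member's, changes from +2.2 kcal/mol to +0.7 kcal/mol, by 1.5 kcal/mol.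

Across 319 counted pairs of 277 reactions in this class, the sizes of the moves have these medians: 10.9 kcal/mol for a barrier, 0.9 kcal/mol for a gap; for eight of ten gaps the move is 2.1 kcal/mol or less; taken over the 210 pairs whose gap is called at B3LYP/def2-SVP: the same order at B3LYP-D3(BJ)/def2-SVP in 143, the other order in 3, too close to call in 64; this pair is one of those counted.

Should a further pair of this class come up, the gap at B3LYP/def2-SVP stands for the gap at B3LYP-D3(BJ)/def2-SVP, give or take 2.1 kcal/mol in eight cases of ten; against a gap's 0.9 kcal/mol, a barrier's own median move is 10.9 kcal/mol: twice as much or more; what is counted is what the change of level does to a pair's gap, not the error of either level.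

Worked on this pair: a move of 1.5 kcal/mol, within the allowance of 2.1 kcal/mol; and the order that is called at B3LYP/def2-SVP cannot be called at B3LYP-D3(BJ)/def2-SVP.

How often such an estimate holds was counted on some computed cases of the class; for further cases it may hold less often.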